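`C[C:8]([CH3:1])=[C:10](C)[N-:7][N+:2]#[C:4]c1ccc(Br)cc1`

Which bonds have to be made and broken? One bond has to be made, H1-C4, and one has to be broken, H1-C1, in `C[C:8]([CH3:1])=[C:10](C)[N-:7][N+:2]#[C:4]c1ccc(Br)cc1>>C[C:8](=[CH2:1])/[C:10](C)=[N:7]\[N:2]=[CH:4]\c1ccc(Br)cc1`.

As drawn, from left to right, this step is a [1,6] shift of hydrogen from a methyl group, cis to the dipole on the far carbon of the vinyl group, to the nitrile carbon of an N-vinyl nitrile imine, giving an azine. This shift is one of two rival steps of this nitrile imine, and this calculation does not show it to beat the other, ring closure to a 4H-pyrazole.

What does the reactant carry at the reacting atoms? C1 is a methyl carbon bearing H1 and two further hydrogens, and it stands on C8. C8 also bears a second methyl group and is double-bonded to C10. C10 bears a methyl group of its own and N7. N7 carries the formal negative charge and is bonded to N2, which carries the formal positive charge. N2 is triple-bonded to C4, and C4 bears a para-bromophenyl group and no hydrogen.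

Where does H1 start and where does it end? It starts on one end of an open chain of six atoms, C1, C8, C10, N7, N2 and C4, and it ends on the other end of that chain.

What is new in the product? C1-C8 rises to a double bond, and C1 is now a methylene end with two hydrogens. C8-C10 drops to a single bond. C10-N7 rises to a double bond. N2-C4 is double in the product, and C4 now bears the former H1 beside its para-bromophenyl group. N7 and N2 carry no formal charge in this azine.

Geometries from B3LYP-D3(BJ)/def2-SVP; on them electronic energies in the gas phase, barriers from the reactant at its lowest located minimum. From B3LYP-D3(BJ)/def2-SVP to ωB97M-V/def2-TZVP this step's barrier goes from 22.7 kcal/mol to 22.8 kcal/mol: by +0.1 kcal/mol. The moves of 99 steps computed alike in its class have the median +1.3 kcal/mol; eight of ten are found in the span from -0.2 kcal/mol to +2.3 kcal/mol: this step lies inside that span. In size the class's median move, +1.3 kcal/mol, stays under the allowance, so the allowance matters more; for a next step computed alike, put the ωB97M-V/def2-TZVP barrier at the B3LYP-D3(BJ)/def2-SVP barrier plus the class's median, allowance 1.5 kcal/mol: it held in eight of ten or more of these steps. Left as it stands, this step's 22.7 kcal/mol at B3LYP-D3(BJ)/def2-SVP lies 0.1 kcal/mol from its barrier at ωB97M-V/def2-TZVP; the sum comes to 24.0 kcal/mol with the median, 1.2 kcal/mol away: within the allowance; for this one step adding the median widens the miss. The 99 steps counted include this step.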